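Start with what is drawn. The diazo compound `CC(=O)[CH:8]=[N+:3]=[N-:2]` carries an acetyl group on C8, the carbon end of its three-atom unit C8, N3, N2. The alkene `[CH2:6]=[C:9](C)C1CC1` has a methyl group and a cyclopropyl ring on C9, while C6 is a plain methylene end. In the product `CC(=O)[C@H:8]1[N:3]=[N:2][CH2:6][C@@:9]1(C)C1CC1` the new bonds C8-C9 and N2-C6 form, so a ring of five atoms closes, and C9 ends up bonded to four carbon atoms.

How high is the climb? The forecaster reasoned that the acetyl group on the diazo carbon would make the dipole a better acceptor and so speed the addition. It reasoned that the methyl and cyclopropyl groups would cost something where the quaternary carbon is made, but that they would also make the alkene a better donor. For the energy of reaction, the forecaster argued that two new sigma bonds would be bought with pi bonds, with some conjugation of the acetyl group given up, and it expected a clear release of energy.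

Now to the numbers, with the convention stated beforehand: unless something else is named, an energy here is an electronic energy at ωB97M-V/def2-TZVP on geometries from B3LYP-D3(BJ)/def2-SVP in the gas phase, and a barrier is counted from the separated molecules. For this saddle point the calculation finds a barrier in electronic energy above the separated molecules at ωB97M-V/def2-TZVP//B3LYP-D3(BJ)/def2-SVP in the gas phase that comes to 20.5 kcal/mol. On the height of the climb, the blind forecast of 17.0 kcal/mol for the barrier in electronic energy above the separated molecules at ωB97M-V/def2-TZVP//B3LYP-D3(BJ)/def2-SVP in the gas phase was 3.5 kcal/mol too low. The ring closure comes with a -30.5 kcal/mol reaction energy in electronic energy between the separate, relaxed molecules of the two sides at ωB97M-V/def2-TZVP//B3LYP-D3(BJ)/def2-SVP in the gas phase. The blind forecast of -35.0 kcal/mol for the reaction energy in electronic energy between the separate, relaxed molecules of the two sides at ωB97M-V/def2-TZVP//B3LYP-D3(BJ)/def2-SVP in the gas phase was 4.5 kcal/mol too low.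

The same saddle point can be quoted against another starting point. The two molecules form a complex on their way in, and from there one reads a barrier in electronic energy above the complex of the two partners at ωB97M-V/def2-TZVP//B3LYP-D3(BJ)/def2-SVP in the gas phase that comes to 26.7 kcal/mol. At the geometry's own level, counted from the complex of the two partners the barrier in electronic energy at B3LYP-D3(BJ)/def2-SVP in the gas phase is 7.8 kcal/mol higher than counted from the separated molecules. One caution: in a basis of this size each partner borrows the other's basis functions once the two are close, which lowers the complex and the transition state by a few kcal/mol against the separated molecules (basis-set superposition).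

The method is the other thing that can be changed while the geometries stay as they are. Set side by side, the barrier in electronic energy above the separated molecules in the gas phase, always with the saddle point and the minima on both sides as optimised at B3LYP-D3(BJ)/def2-SVP, comes to 15.9 kcal/mol at B3LYP-D3(BJ)/def2-SVP, 17.7 kcal/mol at M06-2X/6-31G(d), 22.7 kcal/mol at ωB97X-D/def2-TZVP and 20.5 kcal/mol at ωB97M-V/def2-TZVP. Against the geometry's own method, in electronic energy in the gas phase, the change from B3LYP-D3(BJ)/def2-SVP to M06-2X/6-31G(d)//B3LYP-D3(BJ)/def2-SVP raises the barrier, counted from the separated molecules, by 1.8 kcal/mol. Likewise, in electronic energy in the gas phase, the change from B3LYP-D3(BJ)/def2-SVP to ωB97X-D/def2-TZVP//B3LYP-D3(BJ)/def2-SVP raises the barrier, counted from the separated molecules, by 6.8 kcal/mol.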